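How high is the barrier of this step, and which of the numbers quoted for it should I call the barrier?

Start with the drawing: `CCC/[CH:1]=[N+:5]1\CCC(=O)[N-:8]1.C[CH:2]=[O:9]>>CCC[C@H:1]1[N:5]2CCC(=O)[N:8]2[O:9][C@H:2]1C`. C1 carries a propyl group and one hydrogen, and it is double-bonded to N5, which bears the positive charge. N5 is bonded directly to N8, which bears the negative charge and stands next to a ring carbonyl group. The ring of the dipole has five members. On the partner, C2 carries a methyl group and one hydrogen, and it is double-bonded to O9. C1-C2 forms and N8-O9 forms. C1-N5 drops to a single bond, and C2-O9 drops to a single bond.

As drawn, from left to right, this step is a 1,3-dipolar cycloaddition of an azomethine imine to a carbonyl group. This way round is one of two ways in which these two partners could add; calculation alone does not settle which way such partners take in an experiment.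

The saddle point between these two ends has the endo shape. One saddle point can carry several correct numbers, so ask two things of each: in which kind of energy is it given, and from where is it counted? Unless something else is named, barriers are counted from the separated molecules and given in electronic energy, in the gas phase, at ωB97M-V/def2-TZVP//B3LYP-D3(BJ)/def2-SVP.

Begin with the bare electronic energy, where the calculation gives a barrier of 23.0 kcal/mol in electronic energy above the separated molecules at ωB97M-V/def2-TZVP//B3LYP-D3(BJ)/def2-SVP in the gas phase. Taking in the zero-point energy, the step has a barrier of 25.2 kcal/mol in electronic energy with zero-point energy above the separated molecules at ωB97M-V/def2-TZVP//B3LYP-D3(BJ)/def2-SVP in the gas phase. For the enthalpy, the step shows a barrier of 24.2 kcal/mol in enthalpy above the separated molecules at ωB97M-V/def2-TZVP//B3LYP-D3(BJ)/def2-SVP in the gas phase.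

The next quantity is the one that enters a rate expression for passing the saddle point. With harmonic modes, the step has a barrier of 38.0 kcal/mol in free energy (harmonic, 1 atm) above the separated molecules at ωB97M-V/def2-TZVP//B3LYP-D3(BJ)/def2-SVP in the gas phase. Treating the low modes after Grimme gives a barrier of 38.4 kcal/mol in free energy (low modes after Grimme, 1 atm) above the separated molecules at ωB97M-V/def2-TZVP//B3LYP-D3(BJ)/def2-SVP in the gas phase. Next comes the standard state: harmonic modes give a barrier of 36.1 kcal/mol in free energy (harmonic, 1 M) above the separated molecules at ωB97M-V/def2-TZVP//B3LYP-D3(BJ)/def2-SVP in the gas phase. With the Grimme treatment in that same standard state, the step has a barrier of 36.5 kcal/mol in free energy (low modes after Grimme, 1 M) above the separated molecules at ωB97M-V/def2-TZVP//B3LYP-D3(BJ)/def2-SVP in the gas phase.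

All of these count from the separated molecules. The two partners also form a complex, and that minimum is a starting point of its own. Back in electronic energy, the saddle point stands at a barrier of 33.3 kcal/mol in electronic energy above the complex of the two partners at ωB97M-V/def2-TZVP//B3LYP-D3(BJ)/def2-SVP in the gas phase. Counted from the complex of the two partners the barrier in electronic energy at B3LYP-D3(BJ)/def2-SVP in the gas phase is 12.0 kcal/mol higher than counted from the separated molecules. Keep basis-set superposition in mind: with a double-zeta basis, partners that sit close use each other's basis functions, so the complex and the saddle point both come out a few kcal/mol too low relative to the separated molecules.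

And where does the step lead? The step has a reaction energy of 26.8 kcal/mol in electronic energy between the minima at the two ends of the path at B3LYP-D3(BJ)/def2-SVP in the gas phase. The step shows a reaction energy of 19.9 kcal/mol in electronic energy between the minima at the two ends of the path at ωB97M-V/def2-TZVP//B3LYP-D3(BJ)/def2-SVP in the gas phase.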